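What has to be made and what has to be broken in `CC(=O)[N-:3][N+:4](C)=[CH2:6].c1ccc([C:7]#[CH:2])nc1>>CC(=O)[N:3]1[N:4](C)[CH2:6][C:7](c2ccccn2)=[CH:2]1`?

Two bonds have to be made, C6-C7 and N3-C2. The step drawn here, read from left to right, is a 1,3-dipolar cycloaddition of an azomethine imine to an alkyne.

Take the left side of the arrow. The azomethine imine `[CH2:6]=[N+:4](C)[N-:3]C(C)=O` has a chain of three atoms, N3, N4 and C6, with the formal negative charge on N3 and the formal positive charge on N4. N3 carries an acetyl group, N4 carries a methyl group, and C6 is a methylene end joined to N4 by a double bond. The alkyne `[CH:2]#[C:7]c1ccccn1` is a pyridine with an ethynyl group on the ring carbon next to the ring nitrogen. C7 is the alkyne carbon bonded to the pyridine ring, and C2 is the terminal alkyne carbon, which bears one hydrogen.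

On the right side stands `CC(=O)[N:3]1[CH:2]=[C:7](c2ccccn2)[CH2:6][N:4]1C`, one molecule with a five-membered ring that holds two neighbouring nitrogens and one carbon-carbon double bond. N3 and N4 carry no formal charge there. C6-N4 drops to a single bond, and C7-C2, a triple bond in the alkyne, is the ring double bond of the product. No atom leaves either molecule, and no pair of bonded atoms comes apart. The new bonds join the pyridine-bearing carbon C7 to the methylene carbon C6, and the hydrogen-bearing carbon C2 to the acetyl-bearing nitrogen N3.

The comparison is of electronic energies in the gas phase; both levels are run on one set of geometries, from B3LYP-D3(BJ)/def2-SVP; reaction energies are differences between the separate, relaxed molecules of the two sides. The reaction energy of this step is -65.8 kcal/mol at M06-2X/def2-TZVP, -68.2 kcal/mol at ωB97M-V/def2-TZVP; the shift is -2.4 kcal/mol. In this class, with 137 steps counted, the median shift is -3.2 kcal/mol, with eight of ten between -4.0 kcal/mol and -2.5 kcal/mol; this step is among those counted and lies over that span. As to a further step of the class, take 3.2 kcal/mol off its reaction energy at M06-2X/def2-TZVP to estimate the one at ωB97M-V/def2-TZVP, allowing 0.8 kcal/mol, that span's farthest reach from its median; that margin is on the change of level alone. On this step: -65.8 kcal/mol less 3.2 kcal/mol gives -69.0 kcal/mol, where ωB97M-V/def2-TZVP gives -68.2 kcal/mol, a gap of 0.8 kcal/mol, inside the margin; a step beyond the span's end nearer the median can still lie inside the margin, which is the span's longer side.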